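Look first at what the drawing gives. In `Fc1ccccc1[C:8]#[N+:5][S-:1]` the fluorophenyl ring sits on C8, with its fluorine on the ring position next to the point of attachment, and N5 stands between C8 and S1. S1 carries no group at all. In the alkyne `COC[C:7]#[CH:3]` the methoxymethyl arm sits on C7, and C3 carries only a hydrogen. So each partner has one substituted end and one bare end. C8 and S1 are the two ends that must bond to the alkyne, and that leaves two ways to pair them.

What exactly differs between the two pairings? On the path named substituted carbon at carbon, `Fc1ccccc1[C:8]#[N+:5][S-:1].COC[C:7]#[CH:3]>>COC[c:7]1[c:8](-c2ccccc2F)[n:5][s:1][cH:3]1`, C8-C7 forms and S1-C3 forms, and the product is `COCc1csnc1-c1ccccc1F`. On the path named substituted carbon at sulfur, `Fc1ccccc1[C:8]#[N+:5][S-:1].COC[C:7]#[CH:3]>>COC[c:7]1[s:1][n:5][c:8](-c2ccccc2F)[cH:3]1`, C8-C3 forms and S1-C7 forms, and the product is `COC[c:7]1[cH:3][c:8](-c2ccccc2F)[n:5][s:1]1`. Each product holds a five-membered ring of one sulfur, one nitrogen and three carbons. On the carbon at carbon side the two groups sit on neighbouring ring carbons; on the carbon at sulfur side C3 stands between them.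

What could be guessed from this alone? The forecaster reasoned that the fluorophenyl ring would press close to any bond forming at C8. It reasoned that S1 would offer an open end with nothing on it. The forecaster thought that the methoxymethyl group would perturb the alkyne only weakly. It judged that the long bond to sulfur would tolerate the arm on C7 at small cost. The forecaster argued that C3 against C8 and C7 against S1 would keep repulsion to a minimum. The forecaster expected that the substituted carbon at sulfur path would have the lower barrier.

Barriers are counted from the separated molecules; unless something else is named they are given in electronic energy, in the gas phase, at ωB97M-V/def2-TZVP//B3LYP-D3(BJ)/def2-SVP. The blind forecast that the substituted carbon at sulfur path would have the lower barrier does not hold: the barrier in electronic energy above the separated molecules at ωB97M-V/def2-TZVP//B3LYP-D3(BJ)/def2-SVP in the gas phase on the substituted carbon at sulfur path, 9.1 kcal/mol, and that on the substituted carbon at carbon path, 9.9 kcal/mol, are about the same.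

What do the two saddle points look like? The optimised structure of one shows C8-C7 at 2.39 Å and S1-C3 at 2.63 Å at the transition state of the substituted carbon at carbon path. Its counterpart shows C8-C3 at 2.26 Å and S1-C7 at 2.78 Å at the transition state of the substituted carbon at sulfur path. A distance is one thing, progress along a bond another, and the second needs a yardstick. Bond orders are Wiberg bond orders in the IAO basis and charges are IAO charges, at B3LYP-D3(BJ)/def2-SVP. At the transition state of the substituted carbon at carbon path, S1-C3 and C8-C7 are about equally far along. And where along the path do the saddle points lie? The transition state is early in both paths.

How wide is the gap between the two barriers? The barrier in electronic energy above the separated molecules at ωB97M-V/def2-TZVP//B3LYP-D3(BJ)/def2-SVP in the gas phase of the substituted carbon at carbon path and that of the substituted carbon at sulfur path lie 0.8 kcal/mol apart, which counts as about the same. Does that gap name a path? The substituted carbon at sulfur path and the substituted carbon at carbon path lie too close to name a winner.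

Where does charge sit on the reacting atoms? Take C8: the charge on C8 at the transition state of the substituted carbon at sulfur path, 0.12 e, and that at the transition state of the substituted carbon at carbon path, 0.11 e, are about the same. Take S1: the charge on S1 at the transition state of the substituted carbon at sulfur path, 0.03 e, is more negative than that at the transition state of the substituted carbon at carbon path, 0.06 e. The alkyne carbons of one structure show -0.26 e on C3 at the transition state of the substituted carbon at sulfur path and -0.03 e on C7. On the rival structure the pair shows -0.21 e on C3 at the transition state of the substituted carbon at carbon path and -0.10 e on C7.

And what of the two products? The reaction energy in electronic energy between the separate, relaxed molecules of the two sides at ωB97M-V/def2-TZVP//B3LYP-D3(BJ)/def2-SVP in the gas phase on the substituted carbon at sulfur path, -88.9 kcal/mol, is lower than that on the substituted carbon at carbon path, -87.8 kcal/mol. One check on the barriers remains: the barrier in electronic energy above the separated molecules at B3LYP-D3(BJ)/def2-SVP in the gas phase on the substituted carbon at sulfur path, 5.5 kcal/mol, and that on the substituted carbon at carbon path, 5.2 kcal/mol, are about the same.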